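The bonds to be made and broken, named by their atom labels, stand in the reaction as drawn: `C[c:6]1[n:9][n:4](-c2ccc(Cl)cc2)[c:5](=O)[o:3]1>>C[C:6]#[N+:9][N-:4]c1ccc(Cl)cc1.O=[C:5]=[O:3]`. As drawn, from left to right, this step is a loss of carbon dioxide from a 1,3,4-oxadiazol-2(3H)-one to a nitrile imine. The reactant `C[c:6]1[n:9][n:4](-c2ccc(Cl)cc2)[c:5](=O)[o:3]1` is a five-membered ring carrying a methyl group, a chlorophenyl group and a carbonyl oxygen. C6 bears the methyl group and is joined to N9 and O3. N4 bears the chlorophenyl group, with the chlorine para to N4, and is joined to N9 and C5. C5 bears the carbonyl oxygen, the one oxygen of the reactant without a label in the drawing. Two bonds break: C6-O3 and N4-C5. No new bond forms between atoms that were apart. C5 and its two oxygens make up carbon dioxide `O=[C:5]=[O:3]`, where C5-O3 is drawn as a double bond. The other product `C[C:6]#[N+:9][N-:4]c1ccc(Cl)cc1` is an open chain: the methyl group on C6, a triple bond C6-N9, then N9 with a formal positive charge, then N4 with a formal negative charge and the chlorophenyl group. These two charges sit on neighbouring atoms, and the molecule as a whole is neutral. A barrier is counted from the reactant at its lowest located minimum; no structure was relaxed in a solvent model: each such model acts on the gas-phase geometries as they are; every barrier here is an electronic energy at B3LYP-D3(BJ)/def2-SVP. The barrier of this step is 54.1 kcal/mol in the gas phase, 51.9 kcal/mol in a conductor-like polarizable continuum model of toluene: a change of -2.2 kcal/mol. With 111 steps of this class counted, eight of ten shifts lie from -2.8 kcal/mol to -1.4 kcal/mol, around a median of -2.1 kcal/mol; this step, itself counted, lies within that span. Should a further step of the class come up, to get the barrier in the conductor-like model of toluene, take 2.1 kcal/mol off the one in the gas phase; the margin on that is 0.7 kcal/mol, the farthest that the span runs from its median; no error of a continuum model is in that margin, only the spread of the shift. With this step's own numbers the rule reads 54.1 kcal/mol less 2.1 kcal/mol, or 52.0 kcal/mol; in the conductor-like model of toluene the calculation finds 51.9 kcal/mol, and that leaves 0.1 kcal/mol, inside the margin; with nothing taken off the gap would be 2.2 kcal/mol.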